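`C=N/[CH:1]=[C:6](/[C:5](=C)O)[NH2:2]`

Bonds to make and break: C1-C5 forms and C5-C6 breaks, in `C=N/[CH:1]=[C:6](/[C:5](=C)O)[NH2:2]>>C=N[CH:1]([C:5](=C)O)[C-:6]=[NH2+:2]`. A class means here the same pattern of bonds that form, break or change their order, between the same elements; its members are steps of two public data sets, computed anew.

The reactant is a neutral open chain with no ring as drawn. Its centre is the C1-C6 double bond. C1 carries one hydrogen and the nitrogen of an imine, and that nitrogen is joined to a methylene carbon by a double bond. C6 carries the amino group, whose nitrogen is N2, and also C5. C5 is the enol carbon: it bears a hydroxyl group and a terminal methylene joined by a double bond. So the chain holds an enamine unit and an enol unit on neighbouring carbons, with the imine nitrogen on the other alkene carbon.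

Read off the labels, this is a shift of C5 from C6 to the neighbouring C1, and C5 takes its hydroxyl group and its methylene with it. No hydrogen changes place. The imine, the hydroxyl group and the double bond to the terminal methylene are drawn alike on both sides. In the same step, C6-C1 drops to a single bond and C6-N2 rises to a double bond. At the saddle point C1, C5 and C6 form a three-membered ring, and C6-N2 lies outside it.

In the product, C1 is a saturated carbon bearing its hydrogen, the imine nitrogen, C5 and C6. C6 has two neighbours, C1 and N2, carries no hydrogen and bears a formal negative charge. N2 keeps two hydrogens and bears a formal positive charge.

On geometries from B3LYP-D3(BJ)/def2-SVP throughout: electronic energies in the gas phase, with barriers from the minimum at the reactant end of the path. This step's barrier is 76.4 kcal/mol at M06-2X/def2-TZVP and 75.5 kcal/mol at ωB97M-V/def2-TZVP: it moves by -0.9 kcal/mol. In its class, 116 steps computed alike, the same change comes to -0.3 kcal/mol in the median and to between -1.1 kcal/mol and +0.6 kcal/mol in eight of ten: this step lies inside that span. Between M06-2X/def2-TZVP and ωB97M-V/def2-TZVP the class's median move is small, -0.3 kcal/mol: on a next step of this class computed alike it is the allowance that counts: 0.9 kcal/mol around the barrier at M06-2X/def2-TZVP with the median added, as in eight of ten or more of these steps. For this step too the sum came within the allowance: 76.1 kcal/mol, 0.6 kcal/mol from its barrier at ωB97M-V/def2-TZVP; taken as it is, the barrier at M06-2X/def2-TZVP misses that at ωB97M-V/def2-TZVP by 0.9 kcal/mol; this step is itself among the 116 steps counted.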